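`C[CH:9](C)[C:3](=O)/[CH:6]=[CH:7]/N`

Let us start with the bonds. C9-C7 forms and C9-C3 breaks, and that is the whole list of bonds made and unmade. We write the reactant as `C[CH:9](C)[C:3](=O)/[CH:6]=[CH:7]/N` and the product as `C[CH:9](C)[C@H:7](N)[CH:6]=[C:3]=O`. C9 is the carbon that bears the two methyl groups. In the reactant it is attached to the carbonyl carbon C3. In the product it is attached to C7, the carbon that bears the amino group. So the isopropyl group walks along the chain from one end of the C3, C6, C7 unit to the other.

The chain has to adjust to that. C6-C7 drops to a single bond, and C3-C6 rises to a double bond. C3 keeps its oxygen throughout, and in the product it holds two double bonds, one on each side. C7 ends up with four different neighbours, drawn as a stereocentre.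

What does the saddle point look like? The reacting atoms C9, C3, C6 and C7 form a ring of four atoms there, with C9 bridging between the carbon it leaves and the carbon it joins.

Now we want an energy, and we need a convention for it: energies are given in electronic energy at B3LYP-D3(BJ)/def2-SVP in the gas phase, unless something else is named, and a barrier is counted from the minimum at the reactant end of the path. The saddle point and the minima on both sides were optimised at B3LYP-D3(BJ)/def2-SVP, and every other level we write up is a single point on those structures.

How high is the barrier for moving a whole carbon group across in this way? On its own geometries, the calculation gives a 71.9 kcal/mol barrier in electronic energy above the minimum at the reactant end of the path at B3LYP-D3(BJ)/def2-SVP in the gas phase. And where does the product lie? We write next to it a reaction energy of 17.4 kcal/mol in electronic energy between the minima at the two ends of the path at B3LYP-D3(BJ)/def2-SVP in the gas phase.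

What does the number become when the dispersion term is left out of the name and the basis set stays? The single points yield a 73.8 kcal/mol barrier in electronic energy above the minimum at the reactant end of the path at B3LYP/def2-SVP//B3LYP-D3(BJ)/def2-SVP in the gas phase. As for the shift, in electronic energy in the gas phase, the change from B3LYP-D3(BJ)/def2-SVP to B3LYP/def2-SVP//B3LYP-D3(BJ)/def2-SVP raises the barrier, counted from the minimum at the reactant end of the path, by 1.9 kcal/mol. For the two ends of the path we get a reaction energy of 19.1 kcal/mol in electronic energy between the minima at the two ends of the path at B3LYP/def2-SVP//B3LYP-D3(BJ)/def2-SVP in the gas phase.

Then the third level on our board. Here we find a 75.5 kcal/mol barrier in electronic energy above the minimum at the reactant end of the path at M06-2X/def2-TZVP//B3LYP-D3(BJ)/def2-SVP in the gas phase. The product side comes with a reaction energy of 13.8 kcal/mol in electronic energy between the minima at the two ends of the path at M06-2X/def2-TZVP//B3LYP-D3(BJ)/def2-SVP in the gas phase. Set against the level of the geometries, in electronic energy in the gas phase, the change from B3LYP-D3(BJ)/def2-SVP to M06-2X/def2-TZVP//B3LYP-D3(BJ)/def2-SVP raises the barrier, counted from the minimum at the reactant end of the path, by 3.6 kcal/mol.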